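`[N-:8]=[N+:7]=[O:2].C/[CH:5]=[CH:9]/C1CCCC1`

We change one thing on the board: the group on C9. One member carries a cyclopentyl group there, the other a cyanomethyl group, and everything else stays as drawn. Let us write out the cyclopentyl member in full: `[N-:8]=[N+:7]=[O:2].C/[CH:5]=[CH:9]/C1CCCC1>>C[C@H:5]1[N:8]=[N:7][O:2][C@@H:9]1C1CCCC1`. The cyanomethyl member starts from `[N-]=[N+]=O` as well, meets the alkene `C/C=C/CC#N`, and closes to `C[C@H]1N=NO[C@@H]1CC#N`.

Now we read the drawing. O2-C9 forms and N8-C5 forms, while O2-N7 drops to a single bond and C9-C5 drops to a single bond. The varied group sits directly on C9, an atom that gains a bond. C5, at the other end of the alkene, carries a methyl group in both members.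

That leaves us with some open questions. How high is the barrier in each member? What happens at C9 when the group is swapped, and what happens at C5?

We take the energies up now, and we agree on terms before writing any of them down. What follows is electronic energy at ωB97M-V/def2-TZVP on geometries from B3LYP-D3(BJ)/def2-SVP in the gas phase, with each barrier counted from the separated molecules, wherever nothing else is named. On the barrier itself, from the cyanomethyl member to the cyclopentyl member the barrier in electronic energy above the separated molecules at ωB97M-V/def2-TZVP//B3LYP-D3(BJ)/def2-SVP in the gas phase goes down by 2.1 kcal/mol, from 30.2 kcal/mol to 28.1 kcal/mol.

Next we look at each transition state, where O2, N7, N8, C5 and C9 form a ring of five atoms. The group stands on C9. The bond to ask about now is O2-C9, and the question is how long it is. O2-C9 at the transition state of the cyclopentyl member, 2.13 Å, is longer than that bond at the transition state of the cyanomethyl member, 2.08 Å.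

We move across the ring to the methyl end, and we want to know how each new bond has progressed. By bond order is meant the Wiberg bond order in the IAO basis, at B3LYP-D3(BJ)/def2-SVP. Where do N8-C5 and the two shares of change stand, then? The two members are about the same in the N8-C5 distance, the share of its change in bond order that O2-C9 has made and the share of its change in bond order that N8-C5 has made, all at the transition state.

And where on the path do these saddle points lie? The transition state is early in both members.

What about the closed ring at the end of the step? The reaction energy in electronic energy between the separate, relaxed molecules of the two sides at ωB97M-V/def2-TZVP//B3LYP-D3(BJ)/def2-SVP in the gas phase for the cyclopentyl member, -14.7 kcal/mol, is lower than that for the cyanomethyl member, -13.2 kcal/mol.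

We close by setting a second pair of barriers beside the first pair on the board: the barrier in electronic energy above the separated molecules at B3LYP-D3(BJ)/def2-SVP in the gas phase for the cyanomethyl member, 24.8 kcal/mol, is higher than that for the cyclopentyl member, 22.3 kcal/mol.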